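Which bonds form and which break? The first reaction is `[H]\N=[C:1](/[N:16]=[C:3](C)\[CH:8]=N\[H])[N:5](C)C>>[H]/N=[C:8](/[CH:3](C)[N:16]=[C:1]=N)[N:5](C)C`, and the second reaction is `C[C:12](=[CH2:10])/[C:14](N)=[N:13]\[C:15](=O)[NH2:6]>>C[C:12]1([NH2:6])[CH2:10][C:14]1(N)[N:13]=[C:15]=O`.

Bonds of the first reaction come to four outright changes plus two changes of order. C3-H8 and N5-C8 form, while C8-H8 and N5-C1 break. Alongside them, C1-N16 rises to a double bond and C3-N16 drops to a single bond. The second reaction has three outright changes and three of order. C14-C10 and C12-N6 form, and C15-N6 breaks. C12-C10 drops to a single bond, C15-N13 rises to a double bond, and C14-N13 drops to a single bond.

Now slowly through the first reaction's reactant, atom by atom, so I can redraw it later. C1 carries three nitrogens: N5 of the dimethylamino group, an imino nitrogen with its one hydrogen, and N16. N16 is double-bonded to C3. C3 bears a methyl group and is joined to C8. C8 ends the chain, with H8 and a second imino group on it. So the skeleton is an open chain of four atoms, C1, N16, C3, C8, with three carbon-nitrogen double bonds and no ring anywhere.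

The product keeps that chain and rearranges what is attached to it. N5 now sits on C8, still with both methyl groups, and C8 keeps its imino group, so C8 is the carbon of an amidine. The former H8 sits on C3, which now has four single bonds, to its methyl group, the former H8, N16 and C8: four different groups. C1 holds two double bonds, one to N16 and one to the imino nitrogen, and the end of the chain is now a carbodiimide. That carbodiimide is what is new, along with the saturated carbon at C3. Two things travel, then: H8 moves one atom along the chain, from C8 to C3, and the dimethylamino nitrogen moves from one chain end to the other.

Then the second reaction's reactant. C12 carries a methyl group, the methylene end C10 through a double bond, and C14. C14 carries an amino group and is double-bonded to N13. N13 is joined to C15. C15 carries a carbonyl oxygen and the amino nitrogen N6. So C15 is the carbon of a carbamoyl group on N13, and C14 with its amino group is an amidine carbon. Again an open chain of four atoms, this time C12, C14, N13, C15, with the methylene end on C12.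

In the product C10 is bonded to both C12 and C14, and C12 and C14 stay joined, so a three-membered ring has closed. N6 sits on C12 with its two hydrogens, along with the methyl group. C14 keeps its amino group and N13. C15 has two double bonds, one to N13 and one to oxygen, so the chain now ends in an isocyanate on the ring. New at the end: the cyclopropane ring and the isocyanate. One group travels here, the amino nitrogen N6, from C15 to C12, one chain end to the other. Every hydrogen stays on the atom it started on.

Side by side, the two drawings share a shape of change. In both, a nitrogen group leaves one end of a chain of carbon, nitrogen, carbon, carbon and arrives at the other end. In both, the carbon it leaves ends up at the centre of two double bonds, and the chain nitrogen swaps its double bond from one neighbour to the other. Then the differences. The first reaction's product stays open, while the second's holds a three-membered ring. The travelling nitrogen bears two methyl groups in the first reaction and two hydrogens in the second. Oxygen appears in the second reaction alone. A hydrogen changes partner in the first reaction alone. Counting bonds to hydrogen off the reactants gives twelve in the first reaction, six in the dimethylamino group, three in the methyl group, two on the imino nitrogens and one on the chain-end carbon, and nine in the second, three in the methyl group, two at the methylene end and four on the two amino groups. Heavy atoms come to ten and nine. Read across the two drawings, in the first reaction a hydrogen is among the atoms whose bonds form or break, in the second reaction none is; both start from one molecule and end as one; the two are paired because their electronic barriers lie within 5.0 kcal/mol, their heavy atoms within three, they share no molecule and are not of one class.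

Each drawing is one step with one saddle point between its two ends, and in each the reacting atoms form a ring of six atoms. The level is ωB97M-V/def2-TZVP on geometries from B3LYP-D3(BJ)/def2-SVP in the gas phase throughout; each barrier is counted from the minimum at the reactant end of the path. Temperature 298.15 K; zero-point and thermal terms from a frequency calculation at B3LYP-D3(BJ)/def2-SVP. From electronic energy to free energy, the first reaction's barrier in kcal/mol reads 59.0 (electronic energy), 56.0 (zero-point energy added), 54.8 (enthalpy), 58.8 (free energy, harmonic, 1 atm), 57.9 (free energy, low modes after Grimme, 1 M). From electronic energy to free energy, the second reaction's barrier in kcal/mol reads 58.9 (electronic energy), 57.9 (zero-point energy added), 57.0 (enthalpy), 59.8 (free energy, harmonic, 1 atm), 59.0 (free energy, low modes after Grimme, 1 M).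

Left of the arrow each drawing holds a single molecule. From 1 atm to 1 M neither free-energy barrier moves: in each reaction one species becomes one saddle point. What is left of the last step once the standard state is set aside, -0.9 in the first reaction and -0.8 kcal/mol in the second, is the low modes' treatment after Grimme. In electronic energy the two barriers lie within 1.0 kcal/mol of each other; in free energy (low modes after Grimme, 1 M) the second reaction's is the higher by 1.1 kcal/mol. Step by step, the first reaction's barrier less the second's changes by -2.0 with zero-point energy, by -0.3 on the way to enthalpy, by +1.2 on the way to free energy and by -0.1 kcal/mol in the last step: together -1.2 kcal/mol, from +0.1 kcal/mol in electronic energy to -1.1 kcal/mol in free energy (low modes after Grimme, 1 M); a plus raises the first reaction's barrier against the second's. No other step moves the gap as far as zero-point energy does; that step leads in 74 of every 100 pairs of this kind (a hydrogen at the changing bonds in one reaction alone; both from one molecule to one) drawn as this one is, computed alike, in which one step leads at all; the parts of zero-point energy and of the step to free energy have opposite signs. Adding zero-point energy moves the first reaction's barrier by -3.0 and the second reaction's by -1.0 kcal/mol: the first reaction's step is the lower by 2.0 kcal/mol.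

C8-H8, the bond that breaks, sits at the end of the chain in the reactant, on the carbon that carries the imino group next to C3. The first reaction has twelve modes above 2,500 cm-1 in the reactant and eleven at the saddle point; the second has nine and nine; in both the first count equals the number of bonds to hydrogen atoms; the first reaction has one such mode fewer at its saddle point and one bond to hydrogen that breaks, C8-H8; the second reaction has none fewer and none that breaks. Taking the hydrogens of both drawings, stretches on one side and everything else on the other, of the two zero-point steps the modes above 2,500 cm-1 give -3.8 in the first reaction and -0.6 kcal/mol in the second, 3.2 kcal/mol apart, the lower in the first reaction; all other modes together give +0.8 in the first and -0.4 kcal/mol in the second. In the pair that ends in a carbodiimide and an isocyanate, as in 79 of 100 pairs of this kind, the reaction with a hydrogen among the atoms whose bonds form or break has the lower zero-point step; this share is counted over all pairs of the kind, and asks only which zero-point step is the lower. Stretches of bonds to hydrogen make up the modes above 2,500 cm-1; the first reaction's saddle point has one such stretch fewer than the reactant, that of the bond to hydrogen that breaks, and that stretch's zero-point energy comes off the barrier; the modes above 2,500 cm-1 put 3.2 kcal/mol between the two zero-point steps, and all other modes together take back 1.2 kcal/mol of it.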